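The step as drawn is `CC[O:8][C:5]COC.CC[SiH3:2]>>CC[O:8][C@H:5](COC)[SiH2:2]CC`. On the left, C5 carries two groups: an ethoxy group, bound through O8, and a methoxymethyl group, bound through its methylene carbon. C5 has no hydrogen on it. Si2 carries an ethyl group and three hydrogens, one of them H2. On the right, C5 has four neighbours: O8, the methylene carbon, Si2 and the former H2.

The step drawn here, read from left to right, is an insertion of a singlet carbene into the Si-H bond of a hydrosilane.

Of the two molecules, partner A is `CC[O:8][C:5]COC`, which bears C5 and O8, and partner B is `CC[SiH3:2]`, which bears Si2 and H2. Two bonds have to form, C5-Si2 and C5-H2, and one has to break, Si2-H2. What does the structure look like at the saddle point between the two ends?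

The optimised structure, with a single imaginary frequency of 119i cm-1, has lengths of 2.40 Å for C5-Si2 and 2.15 Å for C5-H2 and 1.52 Å for Si2-H2 at the transition state. The reactant end of the path has an Si2-H2 distance of 1.50 Å at the reactant end of the path. At the product end stand a C5-Si2 distance of 1.91 Å at the product end of the path and a C5-H2 distance of 1.11 Å.

The bond orders are of Wiberg's kind, in the IAO basis and the charges are IAO charges, at B3LYP-D3(BJ)/def2-SVP. Which of the two new bonds has come further at the saddle point? At the transition state, C5-Si2 is further along than C5-H2. In numbers, the bond order of C5-Si2 at the transition state, 0.28, is larger than that of C5-H2, 0.10.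

And the bond that has to break? Si2-H2 stands at 13% of its change in bond order at the transition state, and on average the three forming and breaking bonds stand at 18% of their change in bond order. Where between the two ends of the path does this structure lie? This is an early transition state.

Which partner gives up electrons on the way to this point? Partner A has given up 0.09 e of charge at the transition state, and partner B has taken up 0.09 e of charge at the transition state. The frontier orbitals of the two partners offer two pairings. The gap from the HOMO of partner B to the LUMO of partner A at B3LYP-D3(BJ)/def2-SVP, 7.6 eV, is larger than the gap from the HOMO of partner A to the LUMO of partner B at B3LYP-D3(BJ)/def2-SVP, 6.2 eV.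

What does it cost to bend each partner into shape? That question needs an energy scale. Unless the sentence names something else, read every energy as electronic energy at ωB97M-V/def2-TZVP on geometries from B3LYP-D3(BJ)/def2-SVP in the gas phase and every barrier as measured from the separated molecules. The electronic distortion energy of partner B at B3LYP-D3(BJ)/def2-SVP in the gas phase, 6.2 kcal/mol, is larger than that of partner A, 2.0 kcal/mol. Once bent, the two partners meet with an electronic interaction energy of -11.4 kcal/mol between the two distorted partners at the transition state at B3LYP-D3(BJ)/def2-SVP in the gas phase.

How high is the barrier? The calculation arrives at a -2.3 kcal/mol barrier in electronic energy above the separated molecules at ωB97M-V/def2-TZVP//B3LYP-D3(BJ)/def2-SVP in the gas phase. Beside it stands a 1.9 kcal/mol barrier in electronic energy above the complex of the two partners at ωB97M-V/def2-TZVP//B3LYP-D3(BJ)/def2-SVP in the gas phase.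

The minus sign means that the saddle point lies below the separated molecules, which first bind to a complex 4.2 kcal/mol below them.

Where does the step end? Reaching `CCO[C@H](COC)[SiH2]CC` comes with a -73.6 kcal/mol reaction energy in electronic energy between the separate, relaxed molecules of the two sides at ωB97M-V/def2-TZVP//B3LYP-D3(BJ)/def2-SVP in the gas phase.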